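`CC(=O)[C:2]#[N+:6][O-:4].CC(C)[C:3]#[CH:1]`

Let us start with the bonds. C2-C3 forms and O4-C1 forms, and nothing is marked as breaking. On the board we have `CC(=O)[C:2]#[N+:6][O-:4]`, where C2 carries the acetyl group and is drawn with a triple bond to N6, which in turn holds O4 with its formal negative charge. Beside it stands `CC(C)[C:3]#[CH:1]`, with the isopropyl group on C3 and a lone hydrogen on C1. The two ends of the first molecule, C2 and O4, meet the two alkyne carbons, and we arrive at `CC(=O)[c:2]1[n:6][o:4][cH:1][c:3]1C(C)C`, where the isopropyl carbon C3 is the neighbour of the acetyl-bearing C2 and the ring oxygen is joined to C1.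

At the saddle point the reacting atoms C2, N6, O4, C1 and C3 form a ring of five atoms. That saddle point and the minima on both sides of it are optimised at B3LYP-D3(BJ)/def2-SVP, and all other levels we look at are single points on those structures.

Now the questions. How high is the barrier at the level of the geometries? How does the number differ when we keep the structures and exchange the level? Before any energy goes on the board, our convention: what follows is electronic energy at B3LYP-D3(BJ)/def2-SVP in the gas phase wherever nothing else is named, with each barrier counted from the separated molecules.

For this approach of the two molecules the calculation finds a barrier of 8.0 kcal/mol in electronic energy above the separated molecules at B3LYP-D3(BJ)/def2-SVP in the gas phase. The ring closure comes with a reaction energy in electronic energy between the separate, relaxed molecules of the two sides at B3LYP-D3(BJ)/def2-SVP in the gas phase that comes to -84.2 kcal/mol.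

We take the basis sets in turn. With the other double-zeta set we get a barrier of 5.9 kcal/mol in electronic energy above the separated molecules at B3LYP-D3(BJ)/6-31G(d)//B3LYP-D3(BJ)/def2-SVP in the gas phase. As for the shift, going from B3LYP-D3(BJ)/def2-SVP to B3LYP-D3(BJ)/6-31G(d)//B3LYP-D3(BJ)/def2-SVP, in electronic energy in the gas phase, lowers the barrier, counted from the separated molecules, by 2.1 kcal/mol. Without the dispersion term in the name, the single points yield a barrier of 12.7 kcal/mol in electronic energy above the separated molecules at B3LYP/6-31G(d)//B3LYP-D3(BJ)/def2-SVP in the gas phase. Here going from B3LYP-D3(BJ)/def2-SVP to B3LYP/6-31G(d)//B3LYP-D3(BJ)/def2-SVP, in electronic energy in the gas phase, raises the barrier, counted from the separated molecules, by 4.7 kcal/mol.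

Next, the triple-zeta set, where we write down a barrier of 10.9 kcal/mol in electronic energy above the separated molecules at B3LYP-D3(BJ)/def2-TZVP//B3LYP-D3(BJ)/def2-SVP in the gas phase. Against our starting number, going from B3LYP-D3(BJ)/def2-SVP to B3LYP-D3(BJ)/def2-TZVP//B3LYP-D3(BJ)/def2-SVP, in electronic energy in the gas phase, raises the barrier, counted from the separated molecules, by 2.9 kcal/mol.

What does the remaining level say, with the same triple-zeta set? It leaves us with a barrier of 13.1 kcal/mol in electronic energy above the separated molecules at ωB97M-V/def2-TZVP//B3LYP-D3(BJ)/def2-SVP in the gas phase. For this entry, going from B3LYP-D3(BJ)/def2-SVP to ωB97M-V/def2-TZVP//B3LYP-D3(BJ)/def2-SVP, in electronic energy in the gas phase, raises the barrier, counted from the separated molecules, by 5.1 kcal/mol.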